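How does this three-atom molecule add across the double bond, which end goes to which alkene carbon, and what do the two ways round come to?

Let us begin with the drawings. One partner is `[N-:7]=[N+:1]=[O:6]`, a chain of three atoms: a terminal nitrogen N7, a central nitrogen N1 and a terminal oxygen O6. The other partner is the alkene `C[C:9](C)=[CH:3]C1CCCC1`. Its double bond joins C9 and C3. C9 bears two methyl groups, while C3 bears one hydrogen and a cyclopentyl ring. Each end of the chain can bond to either alkene carbon, so the two molecules can meet in two orientations.

The methyl-bearing carbon at oxygen path is drawn as `[N-:7]=[N+:1]=[O:6].C[C:9](C)=[CH:3]C1CCCC1>>C[C:9]1(C)[O:6][N:1]=[N:7][C@H:3]1C1CCCC1`. Here O6-C9 forms and N7-C3 forms, and the carbon with the two methyl groups ends up bonded to oxygen. The methyl-bearing carbon at nitrogen path is drawn as `[N-:7]=[N+:1]=[O:6].C[C:9](C)=[CH:3]C1CCCC1>>C[C:9]1(C)[N:7]=[N:1][O:6][C@@H:3]1C1CCCC1`. Here O6-C3 forms and N7-C9 forms, and that same carbon ends up bonded to nitrogen. In both products the new ring has five members: O6, N1, N7, C3 and C9. In both, C3-C9 drops to a single bond and O6-N1 drops to a single bond.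

What would one expect from these structures alone? The forecaster reasoned that the alkene would supply the electrons to an electrophilic dipole. It reasoned that the terminal nitrogen N7 would lead and would seek the nucleophilic C3. It thought that positive charge would then collect on the tertiary C9, and that O6 would close onto that carbon. The forecaster judged that the smaller oxygen end would suit the carbon with two methyl groups. The opposite pairing would place the leading bond on the tertiary carbon and the cationic character on C3. The forecaster expected that the methyl-bearing carbon at oxygen path would have the lower barrier.

Unless the sentence names something else, read every energy as electronic energy at ωB97M-V/def2-TZVP on geometries from B3LYP-D3(BJ)/def2-SVP in the gas phase and every barrier as measured from the separated molecules. On the two barriers, the blind forecast that the methyl-bearing carbon at oxygen path would have the lower barrier does not hold: the barrier in electronic energy above the separated molecules at ωB97M-V/def2-TZVP//B3LYP-D3(BJ)/def2-SVP in the gas phase on the methyl-bearing carbon at oxygen path, 27.6 kcal/mol, and that on the methyl-bearing carbon at nitrogen path, 28.2 kcal/mol, are about the same. Set side by side as a gap, the barrier in electronic energy above the separated molecules at ωB97M-V/def2-TZVP//B3LYP-D3(BJ)/def2-SVP in the gas phase of the methyl-bearing carbon at nitrogen path and that of the methyl-bearing carbon at oxygen path lie 0.6 kcal/mol apart, which counts as about the same. The methyl-bearing carbon at oxygen path and the methyl-bearing carbon at nitrogen path lie too close to name a winner.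

What do the two saddle points look like? At each transition state the reacting atoms form a ring of five atoms. How far have the bonds come there? By bond order is meant the Wiberg bond order in the IAO basis, by charge the IAO charge, at B3LYP-D3(BJ)/def2-SVP. In the calculation, the transition state is early in both paths. Beyond that, the two paths are about the same in the mean share of their change in bond order that the two forming bonds have made, the charge on O6, the charge on N7 and the synchronicity, all at the transition state.

Where, then, do the two paths differ? Look at the two alkene carbons, the atoms that carry the new bonds. One transition state carries 0.10 e on C9 at the transition state of the methyl-bearing carbon at oxygen path and -0.12 e on C3. Its counterpart carries 0.04 e on C9 at the transition state of the methyl-bearing carbon at nitrogen path and -0.06 e on C3.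

What about the method behind the geometries? The barrier in electronic energy above the separated molecules at B3LYP-D3(BJ)/def2-SVP in the gas phase on the methyl-bearing carbon at oxygen path, 21.9 kcal/mol, and that on the methyl-bearing carbon at nitrogen path, 22.6 kcal/mol, are about the same.

The last question concerns the products, the two five-membered rings. The reaction energy in electronic energy between the separate, relaxed molecules of the two sides at ωB97M-V/def2-TZVP//B3LYP-D3(BJ)/def2-SVP in the gas phase on the methyl-bearing carbon at oxygen path, -16.0 kcal/mol, and that on the methyl-bearing carbon at nitrogen path, -15.3 kcal/mol, are about the same.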